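What exactly changes in this step, and how high is its barrier?

Look at what sits around the reacting atoms in the step as drawn: `C[C@:9]1([C:2](=O)c2ccc(Br)cc2)[CH:7]=[CH:4][CH:8]=[CH:6]1>>C[C:9]1=[CH:6][CH:8]=[CH:4][C@@H:7]1[C:2](=O)c1ccc(Br)cc1`. The step drawn here, read from left to right, is a [1,5]-sigmatropic shift of an acyl group around a cyclopentadiene ring.

The reactant is a cyclopentadiene, a five-membered carbon ring made up of C9, C7, C4, C8 and C6. C9 is the one saturated ring atom, a quaternary carbon: it bears a methyl group and the acyl group, and its ring neighbours are C7 and C6. The acyl group is attached through its carbonyl carbon, C2, and C2 also carries a para-bromophenyl ring. The ring atoms C7, C4, C8 and C6 each bear one hydrogen. The two double bonds of the ring are C7-C4 and C8-C6, and the single bond C4-C8 links them.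

Reactant and product contain the same atoms, so this is a change within one molecule. C2-C9 breaks and C2-C7 forms: the acyl group leaves C9 for its ring neighbour C7. In the ring, C7-C4 drops to a single bond and C8-C6 drops to a single bond. C9-C6 rises to a double bond and C4-C8 rises to a double bond. The carbonyl oxygen and the bromine take part in no bond change.

The product is again a cyclopentadiene. Its saturated ring atom is now C7, which bears the acyl group and one hydrogen, and C9 is a doubly bonded ring carbon that keeps the methyl group.

On geometries from B3LYP-D3(BJ)/def2-SVP throughout: electronic energies in the gas phase, with barriers from the reactant at its lowest located minimum. The barrier of this step: 21.4 kcal/mol at M06-2X/def2-TZVP; 22.4 kcal/mol at ωB97M-V/def2-TZVP; the move, +1.0 kcal/mol. Of its class 136 steps are computed alike: for them that move has a median of +1.6 kcal/mol, and eight of ten lie between +1.2 kcal/mol and +1.9 kcal/mol: this step lies under the lower end of that span. For a next step of this class computed alike: add the class's median to the barrier at M06-2X/def2-TZVP and allow for 0.4 kcal/mol: in eight of ten or more of these steps the sum lay that near the barrier at ωB97M-V/def2-TZVP. This step's own sum, 23.0 kcal/mol, misses its barrier at ωB97M-V/def2-TZVP by 0.6 kcal/mol: more than the allowance; taken as it is, the barrier at M06-2X/def2-TZVP misses that at ωB97M-V/def2-TZVP by 1.0 kcal/mol; this step is itself among the 136 steps counted.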